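The two starting molecules are `C[N:2]=[N+:4]=[N-:5]` and `C[C:6]([N+](=O)[O-])=[CH2:9]`. In the azide, N2 bears a methyl group, N4 is the middle nitrogen with the formal positive charge, and N5 is the free end with the formal negative charge. In the alkene, C6 bears a methyl group and the nitro group, while C9 is a methylene end.

Which bonds can these ends make? The chain N2, N4, N5 has two ends and the alkene has two carbons, so there are two ways to close a ring. On the substituted carbon at terminal nitrogen path, N5-C6 forms and N2-C9 forms, and the product is `C[N:2]1[N:4]=[N:5][C@:6](C)([N+](=O)[O-])[CH2:9]1`. On the substituted carbon at substituted nitrogen path, N2-C6 forms and N5-C9 forms, and the product is `C[N:2]1[N:4]=[N:5][CH2:9][C@:6]1(C)[N+](=O)[O-]`. On either path C6-C9 and N2-N4 drop to single bonds, and the reacting atoms form a ring of five atoms at the transition state.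

What would one expect from the drawings alone? The forecaster reasoned that the nitro group should pull density out of the double bond and leave C9 as the carbon open to attack. It mistook N5 for the nucleophilic end, which in an azide is the substituted nitrogen, here N2. On that premise, the forecaster argued that pairing N5 with C9 should let the charge arriving at C6 be taken up by the nitro group attached there. It reasoned that the closeness of the methyl group on N2 to the groups on C6 would weigh little, since the forecaster pictured that contact as still long. The forecaster expected that the substituted carbon at substituted nitrogen path would have the lower barrier.

For the energies, the level is ωB97M-V/def2-TZVP//B3LYP-D3(BJ)/def2-SVP in the gas phase and the energies are given in electronic energy, unless something else is named; a barrier is counted from the separated molecules. On the matter of the two barriers, the blind forecast that the substituted carbon at substituted nitrogen path would have the lower barrier does not hold: the barrier in electronic energy above the separated molecules at ωB97M-V/def2-TZVP//B3LYP-D3(BJ)/def2-SVP in the gas phase on the substituted carbon at terminal nitrogen path, 15.2 kcal/mol, and that on the substituted carbon at substituted nitrogen path, 16.2 kcal/mol, are about the same.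

How far apart do the barriers stand? In the calculation, the barrier in electronic energy above the separated molecules at ωB97M-V/def2-TZVP//B3LYP-D3(BJ)/def2-SVP in the gas phase of the substituted carbon at substituted nitrogen path and that of the substituted carbon at terminal nitrogen path lie 1.0 kcal/mol apart, which counts as about the same. At the level of the geometries themselves, the barrier in electronic energy above the separated molecules at B3LYP-D3(BJ)/def2-SVP in the gas phase on the substituted carbon at terminal nitrogen path, 10.1 kcal/mol, and that on the substituted carbon at substituted nitrogen path, 10.3 kcal/mol, are about the same.

Where along the way do the saddle points stand? Here by bond order is meant the Wiberg bond order in the IAO basis, by charge the IAO charge, at B3LYP-D3(BJ)/def2-SVP. As to position, the transition state is early in both paths. Beyond that, the two paths are about the same in the mean share of their change in bond order that the two forming bonds have made, the charge on N2, the charge on N5 and the synchronicity, all at the transition state.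

What do the two alkene carbons carry? One saddle point has -0.23 e on C9 at the transition state of the substituted carbon at terminal nitrogen path and 0.02 e on C6. The other has 0.07 e on C6 at the transition state of the substituted carbon at substituted nitrogen path and -0.27 e on C9.

What of the products? For the two rings, the reaction energy in electronic energy between the separate, relaxed molecules of the two sides at ωB97M-V/def2-TZVP//B3LYP-D3(BJ)/def2-SVP in the gas phase on the substituted carbon at terminal nitrogen path, -30.8 kcal/mol, is higher than that on the substituted carbon at substituted nitrogen path, -32.9 kcal/mol.

Which way, then, at the fork? By the computed barriers, the substituted carbon at terminal nitrogen path and the substituted carbon at substituted nitrogen path lie too close to name a winner.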